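Look first at what is drawn. In `CC(=O)/[CH:5]=[CH:3]/[CH:9]=[CH2:7].CCC[CH:1]=[O:4]>>CCC[C@H:1]1[C@@H:5](C(C)=O)[CH:3]=[CH:9][CH2:7][O:4]1` an acetyl group sits on C5, one end of the chain C5, C3, C9, C7, and the aldehyde brings C1 and O4. In `CS/[CH:5]=[CH:3]/[CH:9]=[CH2:7].CCC[CH:1]=[O:4]>>CCC[C@H:1]1[C@@H:5](SC)[CH:3]=[CH:9][CH2:7][O:4]1` the chain and the aldehyde stay, and a methylthio group takes the place of the acetyl group on C5. Two bonds form, C5-C1 and C7-O4. The varied group therefore stands on an atom that gains a bond, and C7 at the other end of the chain carries only hydrogens. C3-C9 rises to a double bond, C5-C3 drops to a single bond, C9-C7 drops to a single bond and C1-O4 drops to a single bond. The product has a six-membered ring with one oxygen in it.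

Three things have to be known. What does the swap do to the barrier? What does the transition state look like at C5, the atom that carries the group, and at the bonds elsewhere? Where does the step end?

Energies need a convention: unless something else is named, an energy here is an electronic energy at ωB97M-V/def2-TZVP on geometries from B3LYP-D3(BJ)/def2-SVP in the gas phase and a barrier is counted from the separated molecules. For the barrier itself, going from the methylthio member to the acetyl member lowers the barrier in electronic energy above the separated molecules at ωB97M-V/def2-TZVP//B3LYP-D3(BJ)/def2-SVP in the gas phase by 2.4 kcal/mol, from 27.5 kcal/mol to 25.1 kcal/mol.

A barrier is one number, and a sceptic wants to see the structures behind it. The acetyl member's transition state has the reacting atoms in a ring of six atoms, endo and s-cis. The methylthio member's has a ring of six atoms, endo. Bond changes and charges also need a definition: the charges are IAO charges and the bond orders are of Wiberg's kind, in the IAO basis, at B3LYP-D3(BJ)/def2-SVP.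

The question at C5 is what charge the atom has at the saddle point. The charge on C5 at the transition state of the acetyl member, -0.22 e, is more positive than that at the transition state of the methylthio member, -0.26 e. C1 is the atom at the other end of C5-C1. The calculation puts there a charge of 0.19 e on C1 at the transition state of the acetyl member and a charge of 0.17 e on C1 at the transition state of the methylthio member.

Now the bonds. How do C5-C1 and C7-O4 stand against each other in the acetyl member? C7-O4 and C5-C1 are about equally far along at the transition state of the acetyl member. And where on the path does the saddle point lie? The transition state is central in both members. What of the atoms C7 and O4, away from the group, and of the evenness of the bond changes? The two members are about the same in the mean share of their change in bond order that the two forming bonds have made, the charge on C7, the charge on O4 and the synchronicity, all at the transition state.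

Where does the step end? The reaction energy in electronic energy between the separate, relaxed molecules of the two sides at ωB97M-V/def2-TZVP//B3LYP-D3(BJ)/def2-SVP in the gas phase for the methylthio member, -26.2 kcal/mol, is lower than that for the acetyl member, -24.1 kcal/mol.

One last question remains: how do the two barriers read on the method that built the geometries? The barrier in electronic energy above the separated molecules at B3LYP-D3(BJ)/def2-SVP in the gas phase for the methylthio member, 22.5 kcal/mol, is higher than that for the acetyl member, 20.4 kcal/mol.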